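`Br[C:7]([CH:4]=[CH2:3])=[CH2:5].O=C1C=CC(=O)[CH:8]=[C:1]1Cl>>O=C1C=CC(=O)[C@H:8]2[CH2:5][C:7](Br)=[CH:4][CH2:3][C@@:1]12Cl`

`Br[C:7]([CH:4]=[CH2:3])=[CH2:5].O=C1C=CC(=O)[CH:8]=[C:1]1F>>O=C1C=CC(=O)[C@H:8]2[CH2:5][C:7](Br)=[CH:4][CH2:3][C@@:1]12F`

The two reactions drawn here belong to one class: read from left to right, each is a Diels-Alder reaction.

The chloro member and the fluoro member start from the same diene, a chain of four carbons, C3, C4, C7 and C5, with double bonds at C3-C4 and C7-C5 and a bromine atom on the inner carbon C7. Each dienophile is a quinone: a six-membered carbon ring with two carbonyl groups in opposite positions and two ring double bonds, of which C1-C8 is the one that reacts. C8 carries a hydrogen atom. In both members C3-C1 forms and C5-C8 forms, closing a new six-membered ring of C1, C3, C4, C7, C5 and C8. In the same step C3-C4, C7-C5 and C1-C8 each drop to a single bond, and C4-C7 rises to a double bond. No atom leaves either molecule. The one group that is changed is the halogen on C1: chlorine in the chloro member, fluorine in the fluoro member. It sits directly on a reacting atom, the dienophile carbon that forms the new bond to C3. Each product is bicyclic: the new ring, with its bromine on C7, is fused at C1-C8 to the original ring, which keeps both carbonyl groups and its other double bond. The halogen stays on C1, now a ring-fusion carbon.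

Electronic energy and the gas phase apply to every barrier here; each structure is the one optimised at B3LYP-D3(BJ)/def2-SVP, whatever the level of its energy; either member's barrier starts from the separated molecules; gaps of 1.0 kcal/mol or less are left uncalled.

The chloro member's barrier stands at 14.3 kcal/mol and the fluoro member's at 15.0 kcal/mol at M06-2X/def2-TZVP; with 0.7 kcal/mol between the two, the barriers are too close to call.

At ωB97M-V/def2-TZVP the calculation gives 14.6 kcal/mol for the chloro member and 15.7 kcal/mol for the fluoro member: the two lie 1.1 kcal/mol apart, and the chloro member has the lower barrier.

Set against M06-2X/def2-TZVP, ωB97M-V/def2-TZVP moves the chloro member's barrier by +0.3 kcal/mol and the fluoro member's by +0.7 kcal/mol; the gap, the fluoro member's barrier less the chloro member's, goes from +0.7 kcal/mol to +1.1 kcal/mol: a move of 0.4 kcal/mol.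

Among 3,577 counted pairs that 3,821 reactions of the class form, a gap moves by 0.2 kcal/mol in the median where a barrier moves by 0.8 kcal/mol (sizes alone), and by 0.3 kcal/mol or less in eight pairs of ten; among the 1,957 pairs with a called gap at M06-2X/def2-TZVP the order is the same at ωB97M-V/def2-TZVP for 1,832, the other way round for none and too close to call for 125; this pair is one of those counted.

With a further pair of the class in view, what the gap is at M06-2X/def2-TZVP serves as the estimate at ωB97M-V/def2-TZVP, and eight of ten stay within 0.3 kcal/mol of that; a barrier by itself moves by 0.8 kcal/mol in the median, at least twice as far as a gap (0.2 kcal/mol); none of these numbers says how accurate either level is.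

The gap of this pair moves by 0.4 kcal/mol, which lies beyond the 0.3 kcal/mol that covers eight cases of ten; too close to call at M06-2X/def2-TZVP, the pair's order is called at ωB97M-V/def2-TZVP: the chloro member has the lower barrier.

How often such an estimate holds was counted on some computed cases of the class; for further cases it may hold less often.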